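`C=C/[CH:1]=[N+:9](\C)[CH2-:7].CO[CH:3]=[CH2:8]`

How far apart do the barriers of one ring closure lie when only the group on C3 of the alkene changes, and which quantity at the transition state goes along with them?

All four members start from the same dipole, `C=C/[CH:1]=[N+:9](\C)[CH2-:7]`, drawn with a formal positive charge on N9 and a formal negative charge on the methylene carbon C7. C1 carries an ethenyl group and one hydrogen, and N9 carries a methyl group. The methoxy member shows the step as a whole: `C=C/[CH:1]=[N+:9](\C)[CH2-:7].CO[CH:3]=[CH2:8]>>C=C[C@@H:1]1[N:9](C)[CH2:7][C@H:3](OC)[CH2:8]1`. The alkene partner offers two carbons, the terminal methylene carbon C8 and the substituted carbon C3. Two bonds form, C1-C8 and C7-C3, and no bond breaks. Each new bond joins a carbon of the dipole to a carbon of the alkene. C1-N9 drops to a single bond, and C8-C3 drops to a single bond. The formal charges of the dipole are absent from the drawn product, `C=C[C@H:1]1[CH2:8][C@@H:3](OC)[CH2:7][N:9]1C`. That product holds a saturated ring of five atoms, N9, C7, C3, C8 and C1, with the ethenyl group on C1, the methyl group on N9 and the varied group on C3. At the transition state, the reacting atoms likewise form a ring of five atoms in every member.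

The variation sits directly on a reacting atom: C3, the alkene carbon that bonds to C7. The four partners are `[CH2:8]=[CH:3]OC` for the methoxy member, `[CH2:8]=[CH:3]COC` for the methoxymethyl member, `[CH2:8]=[CH:3][Se]C` for the methylseleno member and `[CH2:8]=[CH:3]CC#N` for the cyanomethyl member. The drawings allow two groupings. By the atom bonded to C3, the methoxy group attaches through oxygen and the methylseleno group through selenium, while the methoxymethyl and cyanomethyl groups both attach through a methylene carbon. In those two groups, the oxygen or the cyano carbon stands two bonds from C3. By the atoms present, the methoxy and methoxymethyl groups both hold an ether oxygen with a methyl group on it, the methylseleno group holds selenium in that role, and the cyanomethyl group ends in a carbon-nitrogen triple bond. Everything else in the drawn reaction stays the same from member to member. Several questions are therefore open. How high is each barrier? What reaction energy belongs to each member? How far and how evenly have the new bonds come at the transition state, and how long are the two forming distances?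

The answers begin with the energies. Unless something else is named, barriers are counted from the separated molecules and given in electronic energy, in the gas phase, at ωB97M-V/def2-TZVP//B3LYP-D3(BJ)/def2-SVP. The four barriers can now be set side by side: in rising order of the barrier in electronic energy above the separated molecules at ωB97M-V/def2-TZVP//B3LYP-D3(BJ)/def2-SVP in the gas phase: the methylseleno member, -2.3 kcal/mol, and the cyanomethyl member, -2.0 kcal/mol, about the same; the methoxymethyl member, -0.4 kcal/mol; the methoxy member, 3.9 kcal/mol. The series spans a range of 6.2 kcal/mol between the lowest and the highest value of the barrier in electronic energy above the separated molecules at ωB97M-V/def2-TZVP//B3LYP-D3(BJ)/def2-SVP in the gas phase in the series.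

What reaction energy belongs to each member? In rising order of the reaction energy in electronic energy between the separate, relaxed molecules of the two sides at ωB97M-V/def2-TZVP//B3LYP-D3(BJ)/def2-SVP in the gas phase: the cyanomethyl member, -71.9 kcal/mol, and the methoxymethyl member, -71.6 kcal/mol, about the same; the methylseleno member, -69.5 kcal/mol; the methoxy member, -65.8 kcal/mol.

The remaining questions concern the transition state itself. By bond order is meant the Wiberg bond order in the IAO basis, at B3LYP-D3(BJ)/def2-SVP. Where on the path does this point lie? The transition state is early in all four members. How far have the new bonds come? For the two groups with an ether oxygen, the two forming bonds have made 28% of their change in bond order on average at the transition state of the methoxy member, and the two forming bonds have made 24% of their change in bond order on average at the transition state of the methoxymethyl member. For the remaining two groups, the two forming bonds have made 22% of their change in bond order on average at the transition state of the methylseleno member, and the two forming bonds have made 25% of their change in bond order on average at the transition state of the cyanomethyl member.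

How evenly do the two new bonds develop? The two groups with an ether oxygen give a synchronicity of 0.91 at the transition state of the methoxy member and a synchronicity of 0.91 at the transition state of the methoxymethyl member. The remaining two groups give a synchronicity of 0.96 at the transition state of the methylseleno member and a synchronicity of 0.90 at the transition state of the cyanomethyl member. Do C7-C3 and C1-C8 keep pace in the methylseleno and methoxymethyl members? C7-C3 and C1-C8 are about equally far along at the transition state of the methylseleno member, and at the transition state of the methoxymethyl member, C7-C3 and C1-C8 are about equally far along.

One further quantity remains: the distance across each forming bond. With an ether oxygen in the group, C1-C8 at the transition state of the methoxy member, 2.43 Å, is longer than C7-C3, 2.33 Å, and C7-C3 at the transition state of the methoxymethyl member, 2.38 Å, is shorter than C1-C8, 2.47 Å. In the two remaining members, C1-C8 at the transition state of the methylseleno member, 2.42 Å, and C7-C3, 2.42 Å, are about the same, and C1-C8 at the transition state of the cyanomethyl member, 2.46 Å, is longer than C7-C3, 2.36 Å.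

Does the C7-C3 distance at the transition state go along with the barrier in these four members?

Among the four members, in every pair that differs in both, the lower barrier in electronic energy above the separated molecules at ωB97M-V/def2-TZVP//B3LYP-D3(BJ)/def2-SVP in the gas phase goes with the longer C7-C3 distance at the transition state; in two further pairs the barrier differs though that distance does not.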